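Looking at `C/[C:2](=[N:4]\C1CC1)[N-:7][N+:8]#[C:5]c1ccc(Cl)cc1>>C[c:2]1[n:4](C2CC2)[c:5](-c2ccc(Cl)cc2)[n:8][n:7]1`, which bonds change, and how far does the barrier depend on the way it is calculated?

As drawn, from left to right, this step is a ring closure of an N-imidoyl nitrile imine to a 4H-1,2,4-triazole.

Let us take the bonds one at a time. One bond has to be made, C5-N4, and the drawing shows none that has to be broken outright. Around that new bond, drawn bond orders change. C2-N4 is a double bond in the reactant and drops to a single bond in the product. N7-C2 is a single bond in the reactant and rises to a double bond. C5-N8 is drawn as a triple bond in the reactant and as a double bond in the product.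

Now look at the reactant itself. It has an open chain of five heavy atoms, running C5, N8, N7, C2, N4, and it carries two formal charges: minus on N7 and plus on N8. C5 stands at one end of that chain and bears a para-chlorophenyl ring. N4 stands at the other end and bears a cyclopropyl ring. C2 lies between N7 and N4 and bears a methyl group.

What is new in the product is a five-membered ring, closed by C5-N4, and it has no formal charges. N4 now bears C2, C5 and the cyclopropyl ring, and C5 bears N4, N8 and the chlorophenyl ring.

The geometries come from B3LYP-D3(BJ)/def2-SVP; the barriers, electronic energies in the gas phase, count from the reactant at its lowest located minimum. The barrier of this step: 7.6 kcal/mol at B3LYP/def2-SVP; 5.0 kcal/mol at B3LYP-D3(BJ)/def2-SVP; the move, -2.6 kcal/mol. The moves of 65 steps computed alike in its class have the median -1.5 kcal/mol; eight of ten moves range from -1.7 kcal/mol to -1.1 kcal/mol: this step lies under the lower end of that span. For a next step of this class computed alike, add the class's median to its barrier at B3LYP/def2-SVP and allow 0.4 kcal/mol either way for the barrier at B3LYP-D3(BJ)/def2-SVP: of the steps counted, eight of ten or more bear that out. Left as they are, this step's two barriers are 2.6 kcal/mol apart; counting the median in, the sum is 6.1 kcal/mol, the distance 1.1 kcal/mol: outside the allowance. None of the 65 steps counted is this step.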